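`O=c1o[cH:9][cH:1][c:6](-c2ccccc2)[cH:5]1.C[C:3]#[CH:8]>>C[C:3]1=[CH:8][C@H:9]2OC(=O)[C@@H:5]1[C:6](c1ccccc1)=[CH:1]2`

`O=c1o[cH:9][cH:1][c:6](-c2ccccc2)[cH:5]1.FC(F)(F)[C:3]#[CH:8]>>O=C1O[C@@H:9]2[CH:1]=[C:6](c3ccccc3)[C@H:5]1[C:3](C(F)(F)F)=[CH:8]2`

Read from left to right, both reactions drawn here are of one class: each is a Diels-Alder reaction of a 2-pyrone with an alkyne.

The methyl member and the trifluoromethyl member start from the same pyrone, `O=c1[cH:5][c:6](-c2ccccc2)[cH:1][cH:9]o1`, a six-membered ring of five carbons and one oxygen that carries a carbonyl group beside the ring oxygen. Its diene runs from C5 through C6 and C1 to C9. C9 is bonded to the ring oxygen, C5 is bonded to the carbonyl carbon, and C6 bears a phenyl group. The partner in each member is a terminal alkyne with the triple bond C3-C8, and C8 carries a hydrogen. Two bonds form in both members: C5-C3 and C9-C8. No bond is drawn as breaking, and the ring oxygen and the carbonyl group stay in place. C5-C6 drops to a single bond, as does C1-C9, while C6-C1 rises to a double bond. C3-C8 becomes a double bond. The one group that is changed sits on C3, an atom that gains a bond: a methyl group in the methyl member, `[CH:8]#[C:3]C`, and a trifluoromethyl group in the trifluoromethyl member, `[CH:8]#[C:3]C(F)(F)F`. Each product, `C[C:3]1=[CH:8][C@@H:9]2[CH:1]=[C:6](c3ccccc3)[C@H:5]1C(=O)O2` for the methyl member and `O=C1O[C@@H:9]2[CH:1]=[C:6](c3ccccc3)[C@H:5]1[C:3](C(F)(F)F)=[CH:8]2` for the trifluoromethyl member, is a bridged bicyclic lactone. Its new carbocycle is made up of C5, C6, C1, C9, C8 and C3, and the ester unit spans C5 and C9.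

The barriers are given in electronic energy, in the gas phase; both members' barriers are counted from the separated molecules; the geometries come from B3LYP-D3(BJ)/def2-SVP for both levels; two barriers that lie 1.0 kcal/mol or less apart count as too close to call. At B3LYP-D3(BJ)/def2-SVP, the methyl member has a barrier of 19.5 kcal/mol and the trifluoromethyl member one of 15.1 kcal/mol, a gap of 4.4 kcal/mol with the trifluoromethyl member as the lower. The methyl member's barrier stands at 23.6 kcal/mol and the trifluoromethyl member's at 19.8 kcal/mol at ωB97M-V/def2-TZVP, a gap of 3.8 kcal/mol with the trifluoromethyl member as the lower. The barriers move by +4.1 kcal/mol for the methyl member and by +4.7 kcal/mol for the trifluoromethyl member between B3LYP-D3(BJ)/def2-SVP and ωB97M-V/def2-TZVP; with its sign, as the trifluoromethyl member's barrier less the methyl member's, the gap reads -4.4 kcal/mol and then -3.8 kcal/mol: a move of 0.6 kcal/mol. Taking the counted pairs of the class together, 533 pairs of 315 reactions, the sizes of the moves have these medians: 4.6 kcal/mol for a barrier, 0.6 kcal/mol for a gap; for eight of ten gaps the move is 1.4 kcal/mol or less; among the 344 pairs with a called gap at B3LYP-D3(BJ)/def2-SVP the order is the same at ωB97M-V/def2-TZVP for 251, the other way round for 14 and too close to call for 79; this pair is one of those counted. With a further pair of the class in view, the gap at ωB97M-V/def2-TZVP is usually found within 1.4 kcal/mol of the gap at B3LYP-D3(BJ)/def2-SVP; a single barrier is another matter: its median move, 4.6 kcal/mol, is at least twice the gap's, 0.6 kcal/mol; none of these numbers says how accurate either level is. This pair's own move of the gap, 0.6 kcal/mol, lies within the 1.4 kcal/mol that covers eight cases of ten; the order of the two holds, with the trifluoromethyl member the lower at B3LYP-D3(BJ)/def2-SVP as at ωB97M-V/def2-TZVP.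

How often such an estimate holds was counted on some computed cases of the class; for further cases it may hold less often.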